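Question: which bonds change in `C/[N:8]=[C:5](\C)[O:4][C:9](=O)c1cc(F)cc(F)c1>>C[N:8]([C:5](C)=[O:4])[C:9](=O)c1cc(F)cc(F)c1`, and how does this step stand in its class when it is reckoned at two levels, with what margin for a further step of that class?

The step drawn here, read from left to right, is a Mumm rearrangement.

The bond N8-C9 forms and the bond O4-C9 breaks. Both of these bonds end at C9, a carbonyl carbon. C5-O4 rises to a double bond, and C5-N8 drops to a single bond. Reactant and product are isomers. The reactant on the left is an open-chain isoimide. Its central carbon C5 carries a methyl group, a double bond to N8 and a single bond to O4. N8 has one further partner, a methyl group. O4 is the link between C5 and C9. C9 has a double bond to its own oxygen and is joined to a benzene ring. That six-membered ring bears two fluorine atoms, each meta to the ring carbon that holds C9. The product on the right is an open-chain imide. N8 has three carbon partners in it: its methyl carbon, C5 and C9. C5 is the carbonyl carbon of an acetyl group, with O4 as its oxygen. C9 is the carbonyl carbon of a difluorobenzoyl group. O4 has C5 as its one partner on this side, and N8 carries no double bond.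

The geometries come from B3LYP-D3(BJ)/def2-SVP and stay the same at both levels; all energies are electronic energies in the gas phase; by reaction energy is meant the difference between the reactant and the product, each at its lowest located minimum. This step's reaction energy is -15.8 kcal/mol at B3LYP-D3(BJ)/def2-SVP and -14.3 kcal/mol at B3LYP-D3(BJ)/def2-TZVP, a shift of +1.5 kcal/mol. Within the class, over 147 counted steps, the same change of level shifts the reaction energy by +2.1 kcal/mol in the median, by +1.2 kcal/mol to +2.8 kcal/mol in eight of ten; this step, one of those counted, lies inside that span. For a further step in this class, the reaction energy at B3LYP-D3(BJ)/def2-TZVP is estimated as the one at B3LYP-D3(BJ)/def2-SVP plus 2.1 kcal/mol, give or take 0.9 kcal/mol, as far as that span reaches from the median; such a margin covers the move from one level to the other and says nothing of the error left at the second. On this step: -15.8 kcal/mol plus 2.1 kcal/mol gives -13.7 kcal/mol; the calculation at B3LYP-D3(BJ)/def2-TZVP has -14.3 kcal/mol; the difference, 0.6 kcal/mol, is inside the margin.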